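The forecaster saw the structures, the bonds that change, the level, the medium and what was asked. No number of the calculation lay before it. The step as drawn is `NN(O)[NH:8][CH2:2][O:3][CH3:4]>>[O:3]=[CH2:2].NN(O)[NH:8][CH3:4]`. In the reactant, `[CH3:4][O:3][CH2:2][NH:8]N(N)O`, the methyl carbon C4 is bound to the oxygen O3, and O3 is bound to the methylene carbon C2. C2 is bound in turn to N8, a nitrogen that carries one hydrogen and a further nitrogen with an amino group and a hydroxyl group. On the product side stand formaldehyde, `[CH2:2]=[O:3]`, and `[CH3:4][NH:8]N(N)O`, in which C4 is bound to N8. C4-N8 forms, C4-O3 breaks, C2-N8 breaks, and C2-O3 rises to a double bond.

The forecaster reasoned that the methyl group would have to be handed from O3 to N8 across a four-atom ring. It reasoned that this ring would force a strongly bent arrangement around C4. The forecaster judged that arrangement the worst case for a carbon group transfer. It thought the methoxy oxygen would be a poor leaving group without activation. The forecaster expected the developing carbonyl at C2 to pay back part of that cost. The forecaster concluded that the barrier would lie in the range of uncatalysed four-centre alkyl shifts.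

For the transition state, the forecaster pictured C4 between O3 and N8, with both partial bonds long and of similar length. It reasoned that O3 and N8 would be comparable in size and that the bond broken and the bond made would be comparable in strength. The forecaster expected C4-O3 to be slightly shorter than C4-N8 because a carbon-oxygen bond should be intrinsically shorter. With the bond exchange balanced, the transition state should lie near the middle of the path.

One convention covers the energies that come next: unless something else is named, an energy here is an electronic energy at ωB97M-V/def2-TZVP on geometries from B3LYP-D3(BJ)/def2-SVP in the gas phase, and a barrier is counted from the minimum at the reactant end of the path. The reacting atoms form a ring of four atoms at the saddle point, which has a single imaginary frequency of 561i cm-1. The overall balance of the step is a reaction energy in electronic energy between the minima at the two ends of the path at ωB97M-V/def2-TZVP//B3LYP-D3(BJ)/def2-SVP in the gas phase that comes to 6.6 kcal/mol. To pass the saddle point the molecule must cross a barrier in electronic energy above the minimum at the reactant end of the path at ωB97M-V/def2-TZVP//B3LYP-D3(BJ)/def2-SVP in the gas phase that comes to 74.3 kcal/mol. The blind forecast of 56.0 kcal/mol for the barrier in electronic energy above the minimum at the reactant end of the path at ωB97M-V/def2-TZVP//B3LYP-D3(BJ)/def2-SVP in the gas phase was 18.3 kcal/mol too low.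

The geometry of the methyl transfer comes next. The path ends with a C4-N8 distance of 1.46 Å at the product end of the path, and the optimised saddle point has a C4-N8 distance of 2.08 Å at the transition state. The forecast of 2.05 Å for C4-N8 was 0.03 Å too short, which counts as a hit. On the oxygen side the path begins with a C4-O3 distance of 1.41 Å at the reactant end of the path, and the saddle point has a C4-O3 distance of 2.13 Å at the transition state. The forecast of 1.95 Å for C4-O3 was 0.18 Å too short. The bond between C2 and N8 is the other one that breaks. Its two distances are a C2-N8 distance of 1.46 Å at the reactant end of the path and a C2-N8 distance of 1.50 Å at the transition state.

The electronic description needs a definition: by bond order is meant the Wiberg bond order in the IAO basis, by charge the IAO charge, at B3LYP-D3(BJ)/def2-SVP. The oxygen carries a charge of -0.38 e on O3 at the reactant end of the path and a charge of -0.59 e on O3 at the transition state. The nitrogen carries a charge of -0.34 e on N8 at the reactant end of the path and a charge of -0.18 e on N8 at the transition state. The partial bonds at the methyl carbon show a C4-N8 bond order of 0.46 and a C4-O3 bond order of 0.41. The methylene carbon has a C2-N8 bond order of 0.88 and a C2-O3 bond order of 1.17.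

Progress can be read bond by bond. C4-N8 stands at 45% of its change in bond order, and C4-O3 stands at 58% of its change in bond order. For the third bond, C2-N8 stands at 11% of its change in bond order. On average the three forming and breaking bonds stand at 38% of their change in bond order. The step has a synchronicity of 0.65 at the transition state. Along the path the bonds change in one stage, and along the path C4-O3 changes before C2-N8. As to where the saddle point lies, the blind forecast that the transition state would be central does not hold: the saddle point is early.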